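Start with me at the reactant end of the path, where every bond stands as drawn in `C=CCOC/C=C(/C=C)OC(C)=O`. Here is the whole step, with labels on the reacting atoms: `CC(=O)O/[C:2](=[CH:9]\COC[CH:3]=[CH2:4])[CH:5]=[CH2:8]>>CC(=O)O[C:2]1=[CH:5][CH2:8][CH2:4][C@@H:3]2COC[C@H:9]21`. The step drawn here, read from left to right, is an intramolecular Diels-Alder reaction.

Read the left side with me, atom by atom. You have an open chain. C8 is double-bonded to C5, C5 is singly bonded to C2, and C2 is double-bonded to C9, so those four carbons make up the diene. C2 also carries the oxygen of the ester group. From C9 a tether runs through a methylene carbon, an ether oxygen and a second methylene carbon to C3, and C3 is double-bonded to the terminal carbon C4.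

Now the right side. Two bonds form, C9-C3 and C8-C4. C2-C5 rises to a double bond, while C9-C2, C5-C8 and C3-C4 each drop to a single bond. The ester group stays on C2. What you get is a six-membered carbon ring fused to a five-membered ring that holds the ether oxygen.

You need two conventions from here on. What follows is electronic energy at B3LYP-D3(BJ)/def2-SVP in the gas phase, with each barrier counted from the minimum at the reactant end of the path, wherever nothing else is named. Alongside that, the bond orders are of Wiberg's kind, in the IAO basis.

Now put your eye on the two pairs of carbons that have to join, C9 with C3 and C8 with C4. The point at 3% of the stretch of the path in which the bonds change has an electronic energy at B3LYP-D3(BJ)/def2-SVP in the gas phase of 12.5 kcal/mol above the minimum at the reactant end of the path, with 2.58 Å for C9-C3 (bond order 0.07), 2.78 Å for C8-C4 (0.06).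

Where does the transition state lie? The transition state comes at 45% of the stretch of the path in which the bonds change. Judged by how far the bond changes have come at the transition state, 35% on average (under 40% early, over 60% late), the transition state is early; the per cent of the stretch says where it lies on the way, which is another measure.

How high is the climb to it? The calculation gives a barrier of 20.8 kcal/mol above the minimum at the reactant end of the path, in electronic energy at B3LYP-D3(BJ)/def2-SVP in the gas phase. Beside it stands a barrier of 24.7 kcal/mol above the minimum at the reactant end of the path, in electronic energy at ωB97M-V/def2-TZVP//B3LYP-D3(BJ)/def2-SVP in the gas phase.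

Do C8-C4 and C9-C3 change together, or one after the other? Along the path C8-C4 and C9-C3 change together. The path has a single stage.

And where along the stretch does each of the two new bonds reach its midpoint? In the calculation, C9-C3 is half changed at 55% of the stretch of the path in which the bonds change, and C8-C4 is half changed at 54% of that stretch.

Then turn back to C9-C3 and C8-C4 and read their lengths again. The point at 96% of the stretch of the path in which the bonds change has an electronic energy at B3LYP-D3(BJ)/def2-SVP in the gas phase of 19.4 kcal/mol below the minimum at the reactant end of the path, with 1.65 Å for C9-C3 (bond order 0.90), 1.71 Å for C8-C4 (0.95). At 96% of that stretch the path is not yet at its end: the energy there lies 15.1 kcal/mol above the minimum at the product end of the path. The step as a whole comes out with a reaction energy of -34.5 kcal/mol between the minima at the two ends of the path, in electronic energy at B3LYP-D3(BJ)/def2-SVP in the gas phase.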